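`Br[c:3]1o[cH:7][cH:2][cH:8]1.O=C/[CH:6]=[CH:1]/Cl`

Six atoms make up the ring in which the bonds change: C3, C8, C2 and C7 of the bromofuran `Br[c:3]1o[cH:7][cH:2][cH:8]1`, and C6 and C1 of the alkene `O=C/[CH:6]=[CH:1]/Cl`. In the furan, C3 carries the bromine, and the ring oxygen links C3 to C7. In the alkene, C6 carries the aldehyde group and C1 carries the chlorine. Two new single bonds form between the partners. C3-C8 drops to a single bond, C2-C7 drops to a single bond, C1-C6 drops to a single bond, and C8-C2 rises to a double bond.

The fork lies in which carbon meets which. In the meta pairing, C3-C1 and C7-C6 form. In the ortho pairing, C3-C6 and C7-C1 form. Each pairing has an exo and an endo form, which gives four paths. The exo meta path leads to `O=C[C@@H]1[C@H]2C=C[C@](Br)(O2)[C@H]1Cl`, the exo ortho path to `O=C[C@H]1[C@H](Cl)[C@@H]2C=C[C@@]1(Br)O2`, the endo ortho path to `O=C[C@@H]1[C@@H](Cl)[C@@H]2C=C[C@@]1(Br)O2`, and the endo meta path to `O=C[C@@H]1[C@@H](Cl)[C@]2(Br)C=C[C@H]1O2`. As a synthetic chemist, I want to ask three things of each path. How far have the new bonds come at the transition state? How high is the barrier from the shared starting point? Do the two new bonds grow evenly?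

By bond order is meant the Wiberg bond order in the IAO basis, by charge the IAO charge, at B3LYP-D3(BJ)/def2-SVP. The transition state is central in all four paths.

Take the exo meta path, with C3-C1 and C7-C6 as its new bonds. The two forming bonds have made 43% of their change in bond order on average at the transition state of the exo meta path. Its alkene carbons show C6 with a charge of -0.23 e and C1 with a charge of -0.12 e. For the heights, what follows is electronic energy at ωB97M-V/def2-TZVP on geometries from B3LYP-D3(BJ)/def2-SVP in the gas phase wherever nothing else is named, with each barrier counted from the separated molecules. This path has a barrier of 20.2 kcal/mol in electronic energy above the separated molecules at ωB97M-V/def2-TZVP//B3LYP-D3(BJ)/def2-SVP in the gas phase on the exo meta path.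

The exo ortho path has C3-C6 and C7-C1 as its new bonds. The two forming bonds have made 41% of their change in bond order on average at the transition state of the exo ortho path. Its alkene carbons show C6 with a charge of -0.24 e and C1 with a charge of -0.11 e. This path comes to a barrier of 21.2 kcal/mol in electronic energy above the separated molecules at ωB97M-V/def2-TZVP//B3LYP-D3(BJ)/def2-SVP in the gas phase on the exo ortho path.

The endo ortho path makes the same two bonds, C3-C6 and C7-C1. The two forming bonds have made 42% of their change in bond order on average at the transition state of the endo ortho path. Its alkene carbons show C6 with a charge of -0.25 e and C1 with a charge of -0.09 e. This path has a barrier of 19.6 kcal/mol in electronic energy above the separated molecules at ωB97M-V/def2-TZVP//B3LYP-D3(BJ)/def2-SVP in the gas phase on the endo ortho path.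

The endo meta path makes C3-C1 and C7-C6. The two forming bonds have made 45% of their change in bond order on average at the transition state of the endo meta path. Its alkene carbons show C6 with a charge of -0.24 e and C1 with a charge of -0.11 e. This path comes to a barrier of 20.9 kcal/mol in electronic energy above the separated molecules at ωB97M-V/def2-TZVP//B3LYP-D3(BJ)/def2-SVP in the gas phase on the endo meta path.

Now the four barriers side by side. The barrier in electronic energy above the separated molecules at ωB97M-V/def2-TZVP//B3LYP-D3(BJ)/def2-SVP in the gas phase of the endo ortho path and that of the exo meta path lie 0.6 kcal/mol apart, which counts as about the same. The endo ortho path and the exo meta path lie too close to name a winner. Next, the barrier in electronic energy above the separated molecules at ωB97M-V/def2-TZVP//B3LYP-D3(BJ)/def2-SVP in the gas phase on the endo ortho path, 19.6 kcal/mol, is lower than that on the endo meta path, 20.9 kcal/mol. The barrier in electronic energy above the separated molecules at ωB97M-V/def2-TZVP//B3LYP-D3(BJ)/def2-SVP in the gas phase on the endo meta path, 20.9 kcal/mol, and that on the exo ortho path, 21.2 kcal/mol, are about the same. Within the ortho pairing, going from the endo ortho path to the exo ortho path raises the barrier in electronic energy above the separated molecules at ωB97M-V/def2-TZVP//B3LYP-D3(BJ)/def2-SVP in the gas phase by 1.6 kcal/mol, from 19.6 kcal/mol to 21.2 kcal/mol. The spread comes to a range of 1.6 kcal/mol between the lowest and the highest value of the barrier in electronic energy above the separated molecules at ωB97M-V/def2-TZVP//B3LYP-D3(BJ)/def2-SVP in the gas phase in the series.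

What sets the transition states apart? How evenly do the two new bonds grow? In rising order of the synchronicity at the transition state: the endo ortho path, 0.49; the exo ortho path, 0.62; the endo meta path, 0.76, and the exo meta path, 0.78, about the same. Which of the two new bonds has come further? At the transition state of the endo ortho path, C7-C1 is further along than C3-C6, and at the transition state of the exo ortho path, C7-C1 is further along than C3-C6. Then, at the transition state of the exo meta path, C7-C6 is less advanced than C3-C1.

Now the reaction energies. In rising order of the reaction energy in electronic energy between the separate, relaxed molecules of the two sides at ωB97M-V/def2-TZVP//B3LYP-D3(BJ)/def2-SVP in the gas phase: the endo ortho path, -14.9 kcal/mol, and the exo meta path, -14.7 kcal/mol, and the exo ortho path, -14.7 kcal/mol, about the same; the endo meta path, -13.0 kcal/mol.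

Two barriers remain to set beside these: a barrier of 16.4 kcal/mol in electronic energy above the separated molecules at B3LYP-D3(BJ)/def2-SVP in the gas phase on the exo meta path and a barrier of 14.3 kcal/mol in electronic energy above the separated molecules at B3LYP-D3(BJ)/def2-SVP in the gas phase on the endo ortho path.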